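`CC[C@H](C)c1ccc(OCCOc2c(C=O)cc(Cl)c[c:1]2[I:2])cc1.[Cu:3]<-1([O:4]C)<-[n]2c(cccc2)-c2[n]1cccc2`

My organic partner is an aryl iodide, with iodine I2 bound to ring carbon C1, and it meets a bipyridine copper methoxide complex: `CC[C@H](C)c1ccc(OCCOc2c(C=O)cc(Cl)c[c:1]2[I:2])cc1.[Cu:3]<-1([O:4]C)<-[n]2c(cccc2)-c2[n]1cccc2>>[Cu:3]<-1([I:2])([O:4]C)(<-[n]2c(-c3[n]1cccc3)cccc2)[c:1]1c(OCCOc2ccc([C@@H](C)CC)cc2)c(C=O)cc(c1)Cl`. The ring carbon beside C1 carries an ether chain that ends in a butylphenyl group. The next ring carbon along holds a formyl group, and the ring also carries a chlorine. The stereocentre sits in the butyl group, outside the moving part. The step is the cleavage of an aryl-halogen bond at a neutral copper complex, an oxidative addition. Now I look at the metal. The ligands of Cu3 at the start include bipyridine and methoxide. Both bipyridine nitrogens hold Cu3, and O4 carries a methyl group. OrbMol v2 (a neural network potential) yielded both geometries and energies. I mark the moving atoms as C1, I2 and Cu3. In the drawing Cu3-C1 and Cu3-I2 form, and C1-I2 breaks. The ether chain, the formyl group and the chlorine stay untouched, and the bipyridine and methoxide stay on Cu3.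

The drawing leaves some things open for me. Are the drawn molecules separate at the start? The two drawn molecules make up a single complex at the start. Where does the aryl iodide sit relative to Cu3? At the start the aryl halide lies beside the complex and is not bound to Cu3, so the barrier holds its whole approach. What spin state do I assign? All three points were computed with paired spins, as a singlet.

I follow the atoms through the three points. C1-I2 passes from 2.08 Å through 2.35 Å at the top of the barrier to 3.05 Å. At the top of the barrier Cu3-C1 is 2.10 Å, in the final form 1.89 Å. Cu3-I2 goes from 2.57 Å at the top of the barrier to 2.49 Å in the final form. Then I check the angles at Cu3. At the top of the barrier the angle C1-Cu3-I2 is 59°, in the final form 87°. At the top of the barrier the angle O4-Cu3-C1 is 91°, in the final form 88°. I check the methoxide bond as well. At the top of the barrier Cu3-O4 is 1.92 Å, in the final form 1.84 Å.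

OrbMol v2 approximates ωB97M-V/def2-TZVPD; a small network trained at that level on similar steps corrected its electronic energies. I now turn to the energy profile. Values are gas-phase electronic energy, measured from the starting form, unless noted. I find a saddle point 19.0 kcal/mol above the start in electronic energy. The start is one located arrangement of the partners, in one conformer, which need not be the lowest. Next I write down a barrier of 18.1 kcal/mol in free energy (298 K, one atmosphere, low modes treated after Grimme). The thermal terms come from the uncorrected potential. Last I take the end of the step. The end lies 7.4 kcal/mol above the start in electronic energy. The free energy of the step at 298 K comes to 7.1 kcal/mol. From the final form I read an activation barrier of 11.6 kcal/mol in electronic energy for the way back. At the end of this step one nitrogen of the chelating ligand is held only loosely by copper.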